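`O=[S@:3](c1cccnc1)[O:1][CH2:7][C:5]#[CH:6]`

The ring of five reacting atoms, S3, O1, C7, C5 and C6, is where the bonds change in `O=[S@:3](c1cccnc1)[O:1][CH2:7][C:5]#[CH:6]>>O=[S@@:3](c1cccnc1)([CH:6]=[C:5]=[CH2:7])=[O:1]`. As drawn, from left to right, this step is a [2,3] rearrangement of a propargyl sulfinate to an allenyl sulfone.

Which bonds have to change? On the left, S3 carries a pyridine ring, a second oxygen and O1, which links it to the methylene carbon C7. C7 is joined to C5, and C5 is triply bonded to the terminal carbon C6. On the right, C6 stands on S3, and O1 has lost its link to C7. So C6-S3 forms and C7-O1 breaks. The drawing also has C5-C7 rising to a double bond, O1-S3 rising to a double bond and C6-C5 dropping to a double bond.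

How long are the forming and breaking bonds at the transition state? The optimised structure has 1.95 Å for C6-S3 and 1.57 Å for C7-O1 at the transition state. The two ends of the path hold C7-O1 at 1.43 Å at the reactant end of the path and C6-S3 at 1.80 Å at the product end of the path.

The charges are IAO charges and the bond orders are of Wiberg's kind, in the IAO basis, at B3LYP-D3(BJ)/def2-SVP. Which of the two bonds has come further? At the transition state, C6-S3 is further along than C7-O1: C6-S3 has covered 81% of the way to its product bond order at the transition state, and C7-O1 has covered 21% of the way to its product bond order.

Where between reactant and product does the saddle point lie? The two forming and breaking bonds have made 51% of their change in bond order on average, and this is a central transition state.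

What becomes of the charge at the two ends of the forming bond? The sulfur end carries 1.24 e on S3 at the reactant end of the path, then 1.65 e on S3 at the transition state. The carbon end has -0.20 e on C6 at the reactant end of the path, then -0.36 e on C6 at the transition state.

How high is the climb to this point? The level here is ωB97M-V/def2-TZVP//B3LYP-D3(BJ)/def2-SVP in the gas phase and the kind of energy enthalpy, save where another is named; a barrier is measured from the reactant at its lowest located minimum. The calculation gives a barrier of 27.2 kcal/mol in enthalpy above the reactant at its lowest located minimum at ωB97M-V/def2-TZVP//B3LYP-D3(BJ)/def2-SVP in the gas phase.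

Where does the step end? It closes with a -14.3 kcal/mol reaction energy in enthalpy between the reactant and the product, each at its lowest located minimum at ωB97M-V/def2-TZVP//B3LYP-D3(BJ)/def2-SVP in the gas phase.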